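A: One molecule, `O=[C:4]1[O:6][CH2:5][CH:1]=[CH:9][C@@H:3]1c1ccoc1`, and two ways out of it. Read the six-membered ring first. C3 carries the furan ring and is bonded to the carbonyl carbon C4. C4 is bonded to the ring oxygen O6, O6 to C5, C5 to C1, C1 is double bonded to C9, and C9 is joined to C3.

B: Which bonds change on each path?

A: The same ones on both. C3-C4 breaks and C5-O6 breaks. C4 and O6 leave with the carbonyl oxygen as carbon dioxide. C3-C9 rises to a double bond, C1-C5 rises to a double bond, O6-C4 rises to a double bond, and C9-C1 drops to a single bond. What stays is a chain of four carbons, C3, C9, C1 and C5, with the furan ring on C3.

B: Then what separates the two paths?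

A: The geometry of the new double bond at C3-C9. One path gives the Z-alkene `[CH2:5]=[CH:1]/[CH:9]=[CH:3]\c1ccoc1`, the other the E-alkene `[CH2:5]=[CH:1]/[CH:9]=[CH:3]/c1ccoc1`. In the Z-alkene the furan ring and the C1-C5 unit lie on the same side of C3-C9; in the E-alkene they lie on opposite sides. Written out, the Z-alkene path is `O=[C:4]1[O:6][CH2:5][CH:1]=[CH:9][C@@H:3]1c1ccoc1>>O=[C:4]=[O:6].c1cc(/[CH:3]=[CH:9]\[CH:1]=[CH2:5])co1` and the E-alkene path is `O=[C:4]1[O:6][CH2:5][CH:1]=[CH:9][C@@H:3]1c1ccoc1>>O=[C:4]=[O:6].c1cc(/[CH:3]=[CH:9]/[CH:1]=[CH2:5])co1`.

B: Two breaking bonds on each path, then. What lengths do they have at each transition state? How high is each barrier, and which path has the lower one?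

A: Take the Z-alkene path. Its saddle point has lengths of 1.83 Å for C3-C4 and 2.12 Å for C5-O6 at the Z-alkene transition state.

B: And in terms of bonding?

A: Here the bond orders are of Wiberg's kind, in the IAO basis, at B3LYP-D3(BJ)/def2-SVP. On average the two breaking bonds stand at 54% of their change in bond order at the Z-alkene transition state.

B: Which of the two breaking bonds is further along there?

A: At the Z-alkene transition state, C3-C4 is less advanced than C5-O6.

B: Now the E-alkene path, with the same questions.

A: Its saddle point has lengths of 1.88 Å for C3-C4 and 2.04 Å for C5-O6 at the E-alkene transition state. On average the two breaking bonds stand at 53% of their change in bond order. As for the two bonds, at the E-alkene transition state, C5-O6 is further along than C3-C4.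

B: How high are the two barriers?

A: What follows is electronic energy at ωB97M-V/def2-TZVP on geometries from B3LYP-D3(BJ)/def2-SVP in the gas phase wherever nothing else is named, with each barrier counted from the reactant at its lowest located minimum. From the Z-alkene path to the E-alkene path the barrier in electronic energy above the reactant at its lowest located minimum at ωB97M-V/def2-TZVP//B3LYP-D3(BJ)/def2-SVP in the gas phase goes down by 2.8 kcal/mol, from 47.3 kcal/mol to 44.5 kcal/mol. The E-alkene path is favoured over the Z-alkene path, of the paths computed.

B: What sets the two transition states apart? Where do they stand along their paths?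

A: The transition state is central in both paths.

B: How do the two compare in the overall change of the breaking bonds?

A: The mean share of their change in bond order that the two breaking bonds have made at the Z-alkene transition state, 54%, and that at the E-alkene transition state, 53%, are about the same.

B: And in the balance between those two bonds?

A: The synchronicity at the Z-alkene transition state, 0.75, is smaller than that at the E-alkene transition state, 0.84.

B: What about the two sides of each reaction, with the products apart and relaxed?

A: The reaction energy in electronic energy between the separate, relaxed molecules of the two sides at ωB97M-V/def2-TZVP//B3LYP-D3(BJ)/def2-SVP in the gas phase on the E-alkene path, -3.4 kcal/mol, is lower than that on the Z-alkene path, -0.7 kcal/mol.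

B: How do the barriers look at the level used for the geometries?

A: The barrier in electronic energy above the reactant at its lowest located minimum at B3LYP-D3(BJ)/def2-SVP in the gas phase on the Z-alkene path, 40.8 kcal/mol, is higher than that on the E-alkene path, 38.5 kcal/mol.

B: Back to the structures of the saddle points. What does C3-C4 do across the pair?

A: C3-C4 at the Z-alkene transition state, 1.83 Å, is shorter than that bond at the E-alkene transition state, 1.88 Å.

B: And C5-O6?

A: C5-O6 at the E-alkene transition state, 2.04 Å, is shorter than that bond at the Z-alkene transition state, 2.12 Å.

B: Does the C5-O6 distance at the transition state go along with the barrier in this pair?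

A: In this pair the lower barrier in electronic energy above the reactant at its lowest located minimum at ωB97M-V/def2-TZVP//B3LYP-D3(BJ)/def2-SVP in the gas phase goes with the shorter C5-O6 distance at the transition state.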